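`C[CH3:8].C=[C:1](N)[N:3](C)O`

C1-C8 forms, N3-H8 forms, C8-H8 breaks and N3-C1 breaks in this reaction: `C[CH3:8].C=[C:1](N)[N:3](C)O>>C[NH:3]O.C=[C:1](N)[CH2:8]C`. Sorted by what happens to the bonds, this step stands with steps that start from two molecules, from a public data set, recomputed at one level, in which likewise a carbon-carbon bond forms, a hydrogen-nitrogen bond forms, a carbon-hydrogen bond breaks and a carbon-nitrogen bond breaks. The class takes in which changing bonds share an atom and leaves out all else in a structure; in size the members go up to 10 non-hydrogen atoms.

One molecule, `C[CH3:8]`, is ethane: C8 is one of its two carbons and carries a methyl group, two further hydrogens and H8. The other, `C=[C:1](N)[N:3](C)O`, has a terminal methylene group joined by a double bond to C1. C1 also carries an amino group and N3. N3 has three single bonds: to C1, to a methyl group and to a hydroxyl group. Neither molecule carries a formal charge. The new bonds pair the fragments the other way round: the ethane carbon joins C1, and the nitrogen takes the hydrogen off C8. Each of the four atoms C1, N3, C8 and H8 stands in two of the changing bonds, and at the saddle point these reacting atoms form a ring of four atoms. The products are `C[NH:3]O`, where N3 now bears the former H8 beside its methyl and hydroxyl groups, and `C=[C:1](N)[CH2:8]C`, where C1 now bears an ethyl group, attached through C8, in the position N3 held.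

Both barriers count from the separated molecules, at B3LYP-D3(BJ)/def2-SVP, with geometries and harmonic frequencies of that level, as ideal gases at 298.15 K and 1 atm each; in this class two molecules meet at the saddle point. To reach a free energy of activation the electronic barrier is corrected for zero-point energy, for thermal enthalpy and, through minus the temperature times its change, for entropy. A correction of +9.4 kcal/mol leads from this step's barrier of 76.8 kcal/mol in electronic energy to 86.2 kcal/mol in free energy. Taken alone the entropy term amounts to +10.5 kcal/mol; joining two freely moving molecules into one unit at the saddle point trades translation and rotation for vibration. Among 130 steps of this class the correction runs from +8.3 kcal/mol to +11.2 kcal/mol in four cases of five, with +9.7 kcal/mol as its median; the step told here lies inside that range. On a further step of the class add 9.7 kcal/mol to the electronic barrier and keep a margin of 1.5 kcal/mol: that held in at least four of five counted steps. This step's own sum, 86.5 kcal/mol, misses the computed 86.2 kcal/mol by 0.3 kcal/mol: inside the margin.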